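Which groups sit on the reacting atoms of `c1ccc([N-:6][N+:5]#[CH:7])cc1.C1C[C:9](=[O:3])C1>>c1ccc([N:6]2[N:5]=[CH:7][O:3][C:9]23CCC3)cc1`? As drawn, from left to right, this step is a 1,3-dipolar cycloaddition of a nitrile imine to a carbonyl group.

What does the three-atom chain carry? The nitrile imine `[CH:7]#[N+:5][N-:6]c1ccccc1` has the chain C7, N5, N6. C7 is a terminal carbon that bears one hydrogen and is joined by a triple bond to N5. N5 carries a formal positive charge and has no substituent of its own. N6 carries a formal negative charge, and a phenyl group sits on it. The two ends of the chain are therefore different: a hydrogen on the carbon end and a phenyl ring on the nitrogen end.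

What sits at the carbonyl group? The second molecule, `[O:3]=[C:9]1CCC1`, is cyclobutanone, a ring of four carbon atoms. Its carbonyl carbon, C9, is a member of that ring and has a methylene group on each side. O3 is joined to C9 by a double bond and bears no other group.

Which atoms join? Two bonds form, one at each end of the chain. C7-O3 forms, joining the hydrogen-bearing carbon to the carbonyl oxygen. N6-C9 forms, joining the phenyl-bearing nitrogen to the carbonyl carbon. No bond breaks as drawn.

What becomes of the multiple bonds? C7-N5 goes from a triple bond to a double bond. O3-C9 drops to a single bond. The formal charges on N5 and N6 are absent from the drawn product. At the saddle point, the reacting atoms form a ring of five atoms.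

What is new in the product? `[CH:7]1=[N:5][N:6](c2ccccc2)[C:9]2(CCC2)[O:3]1` holds a new five-membered ring, and C9 is the one atom which that ring shares with the four-membered carbon ring. C7 now bears O3 in addition to its hydrogen, and the phenyl-bearing N6 now bears C9.

Counted from the separated molecules; in this class two molecules meet at the saddle point; all at B3LYP-D3(BJ)/def2-SVP, geometries and harmonic frequencies too, as ideal gases at 298.15 K and 1 atm each. Added here are the changes in zero-point energy and thermal enthalpy and the entropy term, which is minus the temperature times the change in entropy. The barrier goes from 5.8 kcal/mol in electronic energy to 20.1 kcal/mol in free energy: by +14.3 kcal/mol. The entropy term alone comes to +13.5 kcal/mol: at the saddle point two molecules move as one unit, and free motion has turned into vibration. 39 reactions of the class are counted: their median correction is +13.7 kcal/mol, and four of five run from +12.8 kcal/mol to +14.8 kcal/mol; here it lies inside that range. For a further reaction of the class: its electronic barrier plus 13.7 kcal/mol, margin 1.1 kcal/mol: enough in at least four of five counted reactions. 5.8 kcal/mol plus 13.7 kcal/mol makes 19.5 kcal/mol; computed: 20.1 kcal/mol; the gap, 0.6 kcal/mol, lies inside the margin.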